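`C[C:1](O[C:4](N)=[O:5])=[C:9](C)C`

The bonds that change lie among the labelled atoms C1, C4, O5 and C9 of this reaction: `C[C:1](O[C:4](N)=[O:5])=[C:9](C)C>>C[C@@:1]12O[C@:4]1(N)[O:5][C:9]2(C)C`. Sorted by what happens to the bonds, this step stands with steps that start from one molecule, from a public data set, recomputed alike, in which likewise a carbon-carbon bond forms, a carbon-oxygen bond forms, a carbon-carbon double bond becomes a single bond and a carbon-oxygen double bond becomes a single bond. For the class it counts which bonds change and which of them share an atom, nothing else in the molecule; no member has more than 9 non-hydrogen atoms. The reactant, `C[C:9](C)=[C:1](C)O[C:4](N)=[O:5]`, is the carbamate of an enol: C1 and C9 share a carbon-carbon double bond, with a methyl group on C1 and two methyl groups on C9. C1 also carries the oxygen that links it to C4, the carbonyl carbon of the carbamate, and C4 bears an amino group and the double-bonded O5. C1 and C4 are one oxygen apart, and C9 and O5 stand at the two ends of the chain that runs from C9 through C1, the linking oxygen and C4 to O5. C4-C1 forms and C9-O5 forms, while C1-C9 drops to a single bond and C4-O5 drops to a single bond. The product, `C[C:9]1(C)[O:5][C@@:4]2(N)O[C@@:1]12C`, has a three-membered ring of C1, C4 and the linking oxygen, fused along C4-C1 to a four-membered ring of C1, C4, O5 and C9. C4 now bears the amino group and two ring oxygens, and C9 bears O5 beside its two methyl groups. On geometries from B3LYP-D3(BJ)/def2-SVP throughout: electronic energies in the gas phase, with barriers from the minimum at the reactant end of the path. -1.0 kcal/mol: by so much this step's barrier moves from B3LYP/def2-SVP, 80.4 kcal/mol, to B3LYP-D3(BJ)/def2-SVP, 79.4 kcal/mol. In its class, 118 steps computed alike, the same change comes to -0.4 kcal/mol in the median and to between -0.9 kcal/mol and +0.4 kcal/mol in eight of ten: this step lies under the lower end of that span. The class's median move is small, -0.4 kcal/mol, so it is the allowance that counts; take the barrier at B3LYP/def2-SVP of a next step computed alike and add the median of its class; the barrier at B3LYP-D3(BJ)/def2-SVP should lie within 0.8 kcal/mol of that: the sum lay that near in eight of ten or more of the steps counted. If nothing is added, this step's barrier at B3LYP/def2-SVP is 1.0 kcal/mol off the one at B3LYP-D3(BJ)/def2-SVP; once the median is added the distance is 0.6 kcal/mol (the sum: 80.0 kcal/mol): within the allowance; the allowance is the longer of the span's two sides from the median, so a step beyond the end nearer the median can still lie within the allowance. This step is itself among the 118 steps counted.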